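Question: for the ring closure `[H]/N=[C:1](\N=N/[C:2](C)=[CH2:6])[OH:8]>>[H]/N=[C:1]1/N=N[C:2](C)([OH:8])[CH2:6]1`, what did a forecast made from the structures alone say about the saddle point and the barrier, and what does the calculation give?

The forecaster pictured the step as a hydroxyl shift and a ring closure happening as one event. It reasoned that O8 would have to sit bridged between C1 and C2 while C6 swings toward C1. The forecaster thought that this would demand a compact transition state with distortion of the conjugated chain. It reasoned that the carbon-oxygen bond at C1 should be weakened before either new bond is well formed. The forecaster argued that the gas phase would offer few means of stabilising charge, so it expected a barrier above that of a simple electrocyclisation. It thought that the methyl group on C2 should support positive character at C2, and it thought that the imine nitrogen could take up electron density as C1 gives up the hydroxyl group; to the forecaster both effects would keep the barrier from being greater. The forecaster reasoned that the product would win a ring and a carbon-carbon single bond but would give up conjugation, so it expected a transition state of central character. For the lengths, the forecaster expected C2-O8 to be partly formed and C6-C1 to be the longer of the two new contacts, since it thought that carbon-carbon bond formation should be the slower partner in a geometry of this kind.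

The drawn structures can be read directly. The reactant `[H]/N=[C:1]([OH:8])\N=N/[C:2](=[CH2:6])C` is an open chain in which C1 bears the hydroxyl oxygen O8 and an imine nitrogen. An azo unit joins C1 to C2, and C2 bears a methyl group and the methylene carbon C6. In the product `[H]/N=[C:1]1\[CH2:6][C:2](C)([OH:8])N=N1` a five-membered ring holds C1, the two azo nitrogens, C2 and C6, and O8 stands on C2. Between the two pictures C6-C1 forms, C2-O8 forms and C1-O8 breaks. The four reacting atoms C1, C6, C2 and O8 make up a ring of four atoms at the transition state.

The geometry of that ring comes next: the calculation gives 1.71 Å for C6-C1 and 2.10 Å for C2-O8 and 1.73 Å for C1-O8 at the transition state. On the two bonds to oxygen: C2-O8 at the transition state, 2.10 Å, is longer than C1-O8, 1.73 Å. For what these distances mean electronically, the bond orders are of Wiberg's kind, in the IAO basis and the charges are IAO charges, at B3LYP-D3(BJ)/def2-SVP on the data set's geometries. The calculation gives a bond order of 0.68 for C6-C1 at the transition state, a bond order of 0.28 for C2-O8 and a bond order of 0.52 for C1-O8. The former double bond shows a bond order of 1.18 for C2-C6. On how far each bond has come: C6-C1 has made 70% of its change in bond order, and C2-O8 has made 29% of its change in bond order. The forecaster's guess that C6-C1 would be longer and slower to form than C2-O8 did not hold. For the breaking bond, C1-O8 has made 51% of its change in bond order. The guess that C1-O8 would weaken before either new bond was well formed did not hold, since C6-C1 is further along. On the average, the three forming and breaking bonds have made 50% of their change in bond order on average. The calculation also gives a synchronicity of 0.79 at the transition state. The charges around the ring are a charge of 0.33 e on C1 at the transition state, a charge of -0.62 e on O8 and a charge of 0.29 e on C2. The methylene carbon carries a charge of -0.31 e on C6.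

Now the energies, for which the level is B3LYP-D3/TZVP in the gas phase and the energies are given in electronic energy, unless something else is named; a barrier is counted from the reactant as the data set optimised it on its own. The saddle point and the energies, at B3LYP-D3/TZVP, come from the RGD1 data set, which assigned the saddle point to this reaction with a trained classifier and reports no path followed from it at a DFT level; ours, on the data set's geometries, are the bond orders and charges, at B3LYP-D3(BJ)/def2-SVP. The calculation gives a barrier in electronic energy at B3LYP-D3/TZVP in the gas phase (above the reactant as the data set optimised it on its own) that comes to 65.2 kcal/mol. For the two sides of the reaction it gives a reaction energy of -19.9 kcal/mol in electronic energy at B3LYP-D3/TZVP in the gas phase (between the molecules of the two sides, each as the data set optimised it on its own). The way back has an 85.1 kcal/mol reverse barrier in electronic energy at B3LYP-D3/TZVP in the gas phase (above the product as the data set optimised it on its own).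

The verdicts can now be given item by item. On the character of the transition state: the blind forecast that the transition state would be central holds: the transition state is central. On the carbon-carbon contact: the blind forecast of 2.20 Å for C6-C1 at the transition state was 0.49 Å too long. On the carbon-oxygen contact: the forecast of 2.00 Å for C2-O8 was 0.10 Å too short, which counts as a hit. On the barrier: the blind forecast of 45.0 kcal/mol for the barrier in electronic energy at B3LYP-D3/TZVP in the gas phase (above the reactant as the data set optimised it on its own) was 20.2 kcal/mol too low.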